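`[F:4][C:9][F:7].CC(C)(c1cc(F)cc(F)c1)[C:3]#[CH:2]`

Two fluorine atoms, and nothing else, sit on C9 in `[F:4][C:9][F:7].CC(C)(c1cc(F)cc(F)c1)[C:3]#[CH:2]>>CC(C)(c1cc(F)cc(F)c1)[C:3]1=[CH:2][C@:9]1([F:4])[F:7]`. C9 carries no hydrogen and no formal charge, and F4 and F7 are its sole neighbours. The step drawn here, read from left to right, is an addition of a singlet carbene to an alkyne (a cyclopropene forms).

What stands at the reacting atoms of the other partner? These atoms are C2 and C3, joined by a triple bond. C2 is the terminal carbon of the alkyne and bears one hydrogen. C3 bears no hydrogen, and its one further neighbour is an unlabelled quaternary carbon.

What does that quaternary carbon carry? It bears two methyl groups and a benzene ring. The ring has two fluorine atoms, which stand meta to each other and each meta to the point of attachment. These fluorines belong to the ring and are separate from F4 and F7. One carbon stands between C3 and the methyl groups, and the same carbon stands between C3 and the ring.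

Which bonds change between the labelled atoms? C9-C2 forms. C9-C3 forms in the same step. Both new bonds end at C9, which becomes joined to each end of the former triple bond. C2-C3 goes from a triple bond to a double bond as drawn. F4-C9 and C9-F7 are drawn as single bonds on both sides of the arrow. The unlabelled part of the alkyne, with its methyl groups and its ring, is drawn identically on both sides.

What is new in the product? It holds a new three-membered ring made of C2, C3 and C9. C9 now bears F4 and F7 and two ring bonds, C2 bears its hydrogen on the ring double bond, and C3 bears the quaternary carbon on that same double bond.

Both barriers count from the separated molecules, at B3LYP-D3(BJ)/def2-SVP, with geometries and harmonic frequencies of that level, as ideal gases at 298.15 K and 1 atm each; in this class two molecules meet at the saddle point. From electronic to Gibbs free energy a barrier adds three changes: zero-point energy, thermal enthalpy, and entropy times minus the temperature. The barrier goes from 5.8 kcal/mol in electronic energy to 17.6 kcal/mol in free energy: by +11.8 kcal/mol. Two molecules become one unit at the saddle point, so free motion turns into vibration: the entropy term alone comes to +11.5 kcal/mol. 35 reactions counted for the class: a median correction of +11.8 kcal/mol, four in five between +10.7 kcal/mol and +12.3 kcal/mol; here it lies inside that range. A margin of 1.1 kcal/mol around the electronic barrier plus 11.8 kcal/mol took in at least four in five of these reactions: keep it for a further reaction. 5.8 kcal/mol plus 11.8 kcal/mol makes 17.6 kcal/mol; computed: 17.6 kcal/mol; the gap, 0.0 kcal/mol, lies inside the margin.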